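B: What does it take to turn this open chain into a ring, and how far has the new bond come at the top of the climb?

A: The step as drawn is `CO[C:8](=[CH2:4])[N-:2][N+:6]#[C:1]c1ccoc1>>CO[C:8]1=[N:2][N:6]=[C:1](c2ccoc2)[CH2:4]1`. The step drawn here, read from left to right, is a 1,5-electrocyclisation of an N-vinyl nitrile imine.

B: Which bonds have to change?

A: One bond forms, C1-C4, between the two ends of the chain. The product holds a five-membered ring. C8-C4 drops to a single bond, N2-C8 rises to a double bond, and C1-N6 drops to a double bond.

B: And what sits on the reacting atoms?

A: C1 carries a furan ring, C8 carries a methoxy group, and C4 is a methylene end with two hydrogens.

B: Does either end of the new bond gain or lose charge on the way to the saddle point?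

A: By bond order is meant the Wiberg bond order in the IAO basis, by charge the IAO charge, at B3LYP-D3(BJ)/def2-SVP. The calculation places a charge of -0.44 e on C4 at the reactant end of the path, beside a charge of -0.42 e on C4 at the transition state. For the other end, the pair is a charge of -0.01 e on C1 at the reactant end of the path, beside a charge of 0.03 e on C1 at the transition state.

B: How long is the forming bond at the saddle point, and is this a true saddle point?

A: The optimised structure has a single imaginary frequency of 353i cm-1 and a C1-C4 distance of 2.48 Å at the transition state. In the product stands a C1-C4 distance of 1.51 Å at the product end of the path.

B: How far has the bonding come there?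

A: C1-C4 has covered 23% of the way to its product bond order at the transition state. The structure has C1-C4 with a bond order of 0.29, and the ring bonds next to it show C8-C4 with a bond order of 1.49, N2-C8 with a bond order of 1.25 and N2-N6 with a bond order of 1.36.

B: Where does that place it on the path?

A: The transition state is early, and the path has a single stage.

B: How high is the climb?

A: Unless something else is named, an energy here is an electronic energy at ωB97M-V/def2-TZVP on geometries from B3LYP-D3(BJ)/def2-SVP in the gas phase and a barrier is counted from the minimum at the reactant end of the path. The step comes out with a 9.9 kcal/mol barrier in electronic energy above the minimum at the reactant end of the path at ωB97M-V/def2-TZVP//B3LYP-D3(BJ)/def2-SVP in the gas phase.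

B: And where does it end?

A: It ends with a reaction energy of -56.9 kcal/mol in electronic energy between the minima at the two ends of the path at ωB97M-V/def2-TZVP//B3LYP-D3(BJ)/def2-SVP in the gas phase.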